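Student: I have to think through this step, `CC(=O)O/[CH:2]=[CH:9]/[C:8](C)=[CH2:5].C/[CH:7]=[CH:4]\C=O>>CC(=O)O[C@H:2]1[CH:9]=[C:8](C)[CH2:5][C@H:4](C=O)[C@@H:7]1C`; how do I go about it?

Tutor: How far have the two new bonds come at the top of the climb, and how high is that top? Start from the drawing. As drawn, from left to right, this step is a Diels-Alder reaction. Partner A is `[CH2:5]=[C:8](C)/[CH:9]=[CH:2]/OC(C)=O`, which bears C2, C5, C8 and C9, and partner B is `C/[CH:7]=[CH:4]\C=O`, which bears C4 and C7.

Now read the labels. Two bonds form, C5-C4 and C2-C7. C9-C2, C5-C8 and C4-C7 each drop to a single bond, and C8-C9 rises to a double bond. The drawn product holds a six-membered ring. Next, look at the groups: C2 carries the acetoxy group, C8 and C7 each carry a methyl group, C4 carries the formyl group, and C5 is a methylene end. That leaves several open questions. Which new bond has come further at the transition state? Which partner gives electrons? What does it cost to bend each partner into shape?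

Take the geometry now. The reacting atoms form a ring of six atoms, and the shape is exo. The optimised saddle point shows C5-C4 at 2.32 Å and C2-C7 at 2.17 Å at the transition state. To measure progress, we need one convention: charges are IAO charges and bond orders are Wiberg bond orders in the IAO basis, at B3LYP-D3(BJ)/def2-SVP. In those terms, C5-C4 stands at 31% of its change in bond order at the transition state, and C2-C7 stands at 40% of its change in bond order. The two forming bonds have made 35% of their change in bond order on average, and the transition state is early. Does the change come in a single movement along the path? Along the path the bonds change in one stage.

Which way do the electrons go? Partner A has given up 0.09 e of charge at the transition state, and partner B has taken up 0.09 e of charge at the transition state. For the orbitals, the gap from the HOMO of partner A to the LUMO of partner B at B3LYP-D3(BJ)/def2-SVP, 4.3 eV, is smaller than the gap from the HOMO of partner B to the LUMO of partner A at B3LYP-D3(BJ)/def2-SVP, 6.0 eV.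

Now we can turn to the energies. The level is ωB97M-V/def2-TZVP//B3LYP-D3(BJ)/def2-SVP in the gas phase, the energies are given in electronic energy and a barrier is counted from the separated molecules, unless something else is named. Bending each partner into its transition-state shape carries a price: the electronic distortion energy of partner A at B3LYP-D3(BJ)/def2-SVP in the gas phase, 25.0 kcal/mol, is larger than that of partner B, 10.2 kcal/mol. Against that stands an electronic interaction energy of -19.3 kcal/mol between the two distorted partners at the transition state at B3LYP-D3(BJ)/def2-SVP in the gas phase.

So how high is the top? The calculation gives a 22.4 kcal/mol barrier above the separated molecules, in electronic energy at ωB97M-V/def2-TZVP//B3LYP-D3(BJ)/def2-SVP in the gas phase. And where does the step end? It ends with a -48.0 kcal/mol reaction energy between the separate, relaxed molecules of the two sides, in electronic energy at ωB97M-V/def2-TZVP//B3LYP-D3(BJ)/def2-SVP in the gas phase.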